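We begin with what is drawn on the board: `c1cc(C(N2CCC(CC2)CCCCNC(/[CH:8]=[CH:3]/c2cn[nH]c2)=O)=O)ccc1.[CH:2]1=[CH:1][CH:4]=[CH:9]C1>>C(CCNC([C@H:8]1[C@H:2]2C[C@H:9]([CH:4]=[CH:1]2)[C@@H:3]1c1c[nH]nc1)=O)CC1CCN(CC1)C(c1ccccc1)=O`. In the substrate, C8 and C3 form the alkene; C8 carries the amide carbonyl and C3 carries the pyrazole ring. From the amide nitrogen, a four-carbon chain runs to a piperidine ring bearing a benzoyl group. In the cyclopentadiene, C9 is double-bonded to C4 and C1 is double-bonded to C2, with a methylene group joining C9 and C2. Comparing the two sides of the drawing, we see that C3-C9 and C8-C2 form. C8-C3 turns into a single bond, as do C9-C4 and C1-C2, while C4-C1 becomes a double bond. In the product, the methylene group bridges C9 and C2.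

This is a Diels-Alder reaction.

Let us hear a forecaster before we write up any calculated value. The forecaster had the structures, the changing bonds, the method and the questions, and no number. The forecaster reasoned that the amide would activate the alkene only moderately, because the nitrogen lone pair should donate into the carbonyl. It reasoned that the pyrazolyl ring would lose part of its conjugation with the alkene at the transition state, and that this loss should raise the barrier. The forecaster expected dispersion contact between the diene and the amide or pyrazole ring to lower the barrier noticeably. The forecaster judged the cyclopentadiene a reactive, pre-organised diene.

For the geometry, the forecaster reasoned that the carbonyl alone would make C3-C9 clearly the shorter forming bond, because C3 should carry the larger orbital coefficient. It reasoned that the pyrazolyl ring and the weak amide acceptor would counteract this polarisation. The forecaster expected C3-C9 to be slightly the shorter of the two.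

Now we turn to the calculation.

The structures and energies were taken from OrbMol v2, which is a neural network potential. The potential was trained to match ωB97M-V/def2-TZVPD. Geometries and energies both carry a correction from a small network taught on like steps at the potential's target DFT level.

Barriers are counted from the isolated molecules, as gas-phase electronic energy.

For our reactants, we write up a barrier that comes to 14.0 kcal/mol. The blind guess of 15.0 kcal/mol for the barrier was 1.0 kcal/mol too high. Beside it we note a -27.5 kcal/mol reaction energy between the separate, relaxed molecules of the two sides. One initial conformer stands behind the barrier.

Next we ask about the bonds themselves. GFN2-xTB supplied charges and Wiberg bond orders. The alkene carbons show a bond order of 1.44 for C8-C3 at the saddle point. Around the diene carbons, we find a bond order of 1.46 for C9-C4, a bond order of 1.40 for C4-C1 and a bond order of 1.46 for C1-C2. Between the two molecules, we have a bond order of 0.32 for C3-C9 and a bond order of 0.31 for C8-C2.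

Now for the distances. In the product, we write C3-C9 measuring 1.57 Å at the path's product end and C8-C2 measuring 1.57 Å at the product end of the path. We return to the saddle point, where the drawing carries a C3-C9 length of 2.20 Å in the transition state. The forecast of 2.22 Å for C3-C9 ended up 0.02 Å too long. For its partner, we write C8-C2 measuring 2.21 Å at the saddle. The guess of 2.28 Å for C8-C2 was 0.07 Å too long. The carbonyl group on the alkene lies away from the diene (exo), and the other approach is not told here.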